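In `FC(F)(F)c1ccc([N:2]=[N+:6]=[N-:5])cc1.CC[C:9]#[C:3]C>>CC[c:9]1[n:2](-c2ccc(C(F)(F)F)cc2)[n:6][n:5][c:3]1C` the bonds to make are N2-C9 and N5-C3, and N2-N6, N6-N5 and C9-C3 each give up bond order on the way. As drawn, from left to right, this step is a 1,3-dipolar cycloaddition of an azide to an alkyne. The azide is a chain of three nitrogens, N2, N6 and N5, and N2 is the one attached to a benzene ring. As drawn, N6 carries the positive formal charge and N5 the negative one. The benzene ring carries a trifluoromethyl group at the position opposite N2. The alkyne is an open chain of five carbons, with its triple bond between C9 and C3. C9 carries an ethyl group and C3 a methyl group. The two ends of the alkyne differ, and neither reacting carbon bears a hydrogen. Every atom of both reactants ends up in the one product. That product is a triazole, whose ring runs N2, N6, N5, C3, C9 and back to N2, five atoms in all. The aryl group on N2 and the ethyl group on C9 stand on neighbouring ring atoms. The methyl group on C3 stands next to N5, and N5 and N6 carry no substituent. The drawn product bears no formal charges. No structure was relaxed in a solvent model: each such model acts on the gas-phase geometries as they are; the zero of every barrier is the separated molecules; every barrier here is an electronic energy at B3LYP-D3(BJ)/def2-SVP. From the gas phase to a conductor-like polarizable continuum model of toluene this step's barrier goes from 14.4 kcal/mol to 15.5 kcal/mol; the shift with the change of medium is +1.1 kcal/mol. Taking the 486 counted steps of the class together, the shift of the barrier has +1.1 kcal/mol as its median and +0.6 kcal/mol to +1.7 kcal/mol as the span of eight in ten; this step, itself counted, lies within that span. Where a further step of this class comes in, its barrier in the gas phase plus 1.1 kcal/mol stands for the one in the conductor-like model of toluene, the margin being 0.6 kcal/mol, the span's greatest distance from the median; the margin speaks of the shift alone and leaves open whether the continuum model is right; the margin of this class is larger than half of its median shift (0.6 kcal/mol against 1.1 kcal/mol): in eight of ten counted steps the barrier shifts the same way, by +0.6 kcal/mol at one end and +1.7 kcal/mol at the other. For the step at hand, 14.4 kcal/mol plus 1.1 kcal/mol gives 15.5 kcal/mol, the very value computed in the conductor-like model of toluene, to the tenth; without the 1.1 kcal/mol of the rule the gap is 1.1 kcal/mol.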